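Drawn with labels on the reacting atoms, the step runs `COC(=O)C[C:2](=[O:3])[CH2:8][Si:9](C)(C)C>>COC(=O)C[C:2]([O:3][Si:9](C)(C)C)=[CH2:8]`. The reactant `COC(=O)C[C:2](=[O:3])[CH2:8][Si:9](C)(C)C` carries a ketone at C2, with O3 as its carbonyl oxygen. One neighbour of C2 is C8, a methylene carbon that also bears Si9. Si9 carries three methyl groups, which makes it the silicon of a trimethylsilyl group. The other neighbour of C2 is an unlabelled methylene carbon, and that carbon bears a methyl ester group. O3 has no bond to any atom but C2.

As drawn, from left to right, this step is a 1,3-shift of a silyl group from carbon to oxygen.

What does the silyl group find at its new place? In the product `[CH2:8]=[C:2](CC(=O)OC)[O:3][Si:9](C)(C)C`, Si9 is bonded to O3, and O3 is joined to C2 by a single bond. C2 is joined to C8 by a double bond, and C8 is now a terminal methylene carbon with its two hydrogens. The product is thus a silyl enol ether. The unlabelled methylene carbon with the methyl ester group still stands on C2.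

Which bonds have to change between these two structures? Si9-O3 is the new bond, joining the silicon to the former carbonyl oxygen. Si9-C8 breaks, which parts the silicon from the methylene carbon. C8-C2 rises to a double bond. C2-O3 drops to a single bond. These four bonds all lie among the atoms C2, O3, C8 and Si9, and all four change in the same step.

What stays as it was? Reactant and product are isomers, with the same atoms on both sides. The chain O3, C2, C8 remains connected throughout, so only the silicon changes its point of attachment. Si9 keeps its three methyl groups on the way from C8 to O3. C8 keeps its two hydrogens. The methyl ester group and its methylene carbon appear unchanged on both sides of the drawn reaction.

A bond's progress is the share made of its change in Wiberg bond order from end to end of the path; the energies, electronic, in the gas phase, at B3LYP-D3(BJ)/def2-SVP, count from the minimum at the reactant end of the path. The barrier comes to 36.0 kcal/mol, the reaction energy to -8.2 kcal/mol. The saddle point has Si9-O3 at 2.02 Å (bond order 0.37) and Si9-C8 at 2.31 Å (bond order 0.34).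

The 136 steps of its class, computed alike, have a median of 54% for how far the two forming and breaking bonds have come at the saddle point, and eight of ten lie between 52% and 55%; here it is 53% on the mean: this step lies at the lower edge of that span, within a point of its end. Cut in two at their median reaction energy, -7.9 kcal/mol, these steps stand so: the more downhill half has its saddle points at a median of 53%, the other half at 54%: within a point of each other: in this class the two halves do not part; this step is of the more downhill half. The 154 classes computed alike, cut in three by their median reaction energies: in the most downhill third (-108.0 kcal/mol to -35.0 kcal/mol) the classes' saddle points lie at a median of 26%, in the middle third at 39%, in the third at the uphill end (-10.0 kcal/mol to +38.3 kcal/mol) at 51%; this step's class, at -7.9 kcal/mol, is of the last third; for related steps textbooks know this direction, the more downhill the earlier the saddle point, as the Hammond postulate. Within 2 points of the median of this step's class: there lie eight of ten or more of its steps, and so much a next step of the class has to allow for.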